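Which groups sit on or next to the reacting atoms of `Fc1cccc(/[CH:9]=[CH:1]\[CH2:8][SiH3:6])c1>>Fc1cccc([C@@H:9]([CH:1]=[CH2:8])[SiH3:6])c1`?

The step drawn here, read from left to right, is a 1,3-silyl shift of an allylsilane.

What does each reacting atom bear in the reactant? C8 is a methylene carbon: it bears two hydrogens and is bonded to Si6 and to C1. Si6 belongs to the silyl group, bears three hydrogens and has C8 as its one carbon neighbour. C1 bears one hydrogen and stands in a double bond to C9. C9 bears one hydrogen and a phenyl ring, and that ring carries a fluorine meta to C9. Across the C1-C9 double bond, the ring and C8 are drawn cis.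

Which atoms lie outside the change? The phenyl ring and its fluorine keep all their bonds, and every hydrogen stays on the atom that bears it in the reactant. The reacting atoms are the four of the chain: Si6, C8, C1 and C9.

Which bonds change between them? Si6-C8 breaks, and Si6-C9 forms as a new bond. In the same step, C1-C9 drops to a single bond and C8-C1 rises to a double bond. Reactant and product are isomers, as drawn.

What is new in the product, `[CH2:8]=[CH:1][C@@H:9]([SiH3:6])c1cccc(F)c1`? C9 now bears the silyl group beside its hydrogen, the ring and C1, and it is drawn as a stereocentre with one defined configuration. C8 is now a methylene end, bearing two hydrogens and double-bonded to C1.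

Electronic energies in the gas phase, barriers from the reactant at its lowest located minimum; both levels on geometries from B3LYP-D3(BJ)/def2-SVP. -1.4 kcal/mol: by so much this step's barrier moves from B3LYP-D3(BJ)/def2-SVP, 48.2 kcal/mol, to B3LYP-D3(BJ)/def2-TZVP, 46.8 kcal/mol. Eight of ten of the 135 steps of its class computed alike show a move between -1.6 kcal/mol and -0.9 kcal/mol, with a median of -1.3 kcal/mol: this step lies inside that span. A next step of this class computed alike: its barrier at B3LYP-D3(BJ)/def2-SVP plus the class's median, give or take 0.4 kcal/mol, is what to expect at B3LYP-D3(BJ)/def2-TZVP: it held in eight of ten or more of these steps. For this step the sum is 46.9 kcal/mol and the barrier at B3LYP-D3(BJ)/def2-TZVP 46.8 kcal/mol: 0.1 kcal/mol apart, within the allowance; without the median added the miss is 1.4 kcal/mol; this step is itself among the 135 steps counted.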